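Given `CC(=O)OC[C:1]1([N+:2](C)(C)[O-:6])CC[CH2:3]1>>CC(=O)OC[C:1]1=[CH:3]CC1.C[N:2](C)[OH:6]`, which bonds have to be made and broken, and what stands on each side?

The step drawn here, read from left to right, is a Cope elimination.

H3-O6 has to form, while H3-C3 and C1-N2 have to break. The left side is one molecule, an amine oxide built on a four-membered carbon ring. N2 carries a formal positive charge and two methyl groups, and O6, its oxide oxygen, carries a formal negative charge. C1 is the ring carbon bonded to N2; its other bonds go to two ring carbons and to the methylene of an acetoxymethyl group. C3 is one of those two ring neighbours, a methylene that bears H3 and one further hydrogen. The right side is two molecules. One is a cyclobutene with the acetoxymethyl group on C1, where C3-C1 rises to a double bond and C3 bears a single hydrogen. The other is dimethylhydroxylamine, a neutral molecule in which N2 bears the two methyl groups and O6, and O6 bears the former H3.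

Reaction energies are differences between the separate, relaxed molecules of the two sides; the comparison is of electronic energies in the gas phase; both levels are run on one set of geometries, from B3LYP-D3(BJ)/def2-SVP. This step's reaction energy is 12.9 kcal/mol at B3LYP-D3(BJ)/def2-SVP and 8.6 kcal/mol at B3LYP-D3(BJ)/def2-TZVP: the reaction energy shifts by -4.3 kcal/mol. Among the 81 steps counted for this class, shifts run from -4.4 kcal/mol to -2.0 kcal/mol in eight cases of ten, with a median of -3.1 kcal/mol; among those counted, this step lies inside that span. On a further step of the class, take 3.1 kcal/mol off the value at B3LYP-D3(BJ)/def2-SVP, and the result estimates that step's reaction energy at B3LYP-D3(BJ)/def2-TZVP, with a margin of 1.3 kcal/mol, as far as that span reaches from the median; the margin is on the shift between the two levels alone, not on how accurate either level is. On this step: 12.9 kcal/mol less 3.1 kcal/mol gives 9.8 kcal/mol; at B3LYP-D3(BJ)/def2-TZVP the calculation gives 8.6 kcal/mol; the two values lie 1.2 kcal/mol apart, inside the margin; without the median shift the two values lie 4.3 kcal/mol apart.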